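Notes to self, starting from the groups as drawn in `C=[C:2](/[C:8](O)=[CH:1]\C)[NH:3]C>>C=[C:2]1[C-:8](O)[C@H:1](C)[N@H+:3]1C`: C1 carries a methyl group and one hydrogen, C8 carries a hydroxyl group, C2 carries a methylene end, and N3 carries a methyl group and one hydrogen. Sorted by what happens to the bonds, this step stands with steps that start from one molecule, from a public data set, recomputed alike, in which likewise a carbon-nitrogen bond forms and a carbon-carbon double bond becomes a single bond. Of a structure only the changing bonds, and which of them have an atom in common, decide on membership; 10 non-hydrogen atoms is the largest member's size. The reactant `C=[C:2]([NH:3]C)/[C:8](O)=[CH:1]\C` is an open-chain diene, neutral as drawn. One double bond runs from C2 to the methylene carbon, the other is C8-C1, and a single bond joins C2 to C8. Read by function, C2 and its nitrogen make an enamine unit, and C8 and its hydroxyl group make an enol unit. Along the chain, N3 and C1 stand three bonds apart, through C2 and C8. In the step, N3-C1 forms, a new bond from the nitrogen to the methyl-bearing carbon of the internal double bond, and C8-C1 drops to a single bond. The product `C=[C:2]1[C-:8](O)[C@H:1](C)[N@H+:3]1C` is a four-membered ring of one nitrogen and three carbons. In it, N3 is bonded to both C1 and C2, carries a formal positive charge, and is drawn with a defined configuration, as is C1. C8 bears a formal negative charge. Barriers from the minimum at the reactant end of the path, in electronic energy, in the gas phase, on geometries optimised at B3LYP-D3(BJ)/def2-SVP. This step's barrier reads 71.3 kcal/mol at B3LYP/def2-SVP and 71.5 kcal/mol at B3LYP-D3(BJ)/def2-SVP, a move by +0.2 kcal/mol. The class's own record, 96 steps computed alike: a median move of -0.4 kcal/mol, eight of ten from -1.3 kcal/mol to +0.4 kcal/mol: this step lies inside that span. A small median move, -0.4 kcal/mol: the allowance is what to mind; for a next step of this class computed alike, add the class's median to its barrier at B3LYP/def2-SVP and allow 0.9 kcal/mol either way for the barrier at B3LYP-D3(BJ)/def2-SVP: the sum lay that near in eight of ten or more of the steps counted. If nothing is added, this step's barrier at B3LYP/def2-SVP is 0.2 kcal/mol off the one at B3LYP-D3(BJ)/def2-SVP; the sum with the median, 70.9 kcal/mol, is 0.6 kcal/mol off, within the allowance; here the barrier at B3LYP/def2-SVP taken as it is lies nearer than the sum. The 96 steps counted include this step.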